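Let us look at what is drawn on the board: `c1c(C(C)(C)C)cc(c(OC[CH:9]=[CH2:5])[c:6]1)[C@@]1(c2cccnc2)c2c(NC1=O)cccc2>>N1C(=O)[C@@](c2ccccc21)(c1cccnc1)c1cc(C(C)(C)C)c[c:6]2[CH2:5][CH:9]COc12`. C6 is the ring carbon that carries the radical, and it bears no hydrogen. One neighbour of C6 holds the oxygen of the allyl ether. The next ring carbon round holds a quaternary carbon, which belongs to a lactam ring and also bears a pyridine ring. A tert-butyl group stands para to the oxygen. In the chain, the oxygen is joined to a methylene group, then comes C9, and then the terminal carbon C5, with a double bond between C9 and C5.

The step is a closure of a six-membered ring by an aryl radical onto an allyl group. The new bond is C5-C6, and the oxygen and the methylene group become members of the new ring. Nothing is drawn as breaking. C5-C9 falls to a single bond, and the radical centre of the product is C9.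

So we have two questions for the saddle point. How close are C5 and C6 there, and how much has the double bond stretched? In the reactant we see a C5-C9 distance of 1.32 Å at the start of the path. The transition state has C5-C6 at 2.32 Å at the transition state, alongside a C5-C9 distance of 1.34 Å at the saddle point. In the product we find C5-C6 at 1.51 Å at the end of the path and a C5-C9 distance of 1.49 Å at the path's end.

Now, how high is the climb, and where does the step finish? For the energies, numbers mean gas-phase electronic energy, counted from the reactant-side minimum. The neural network potential OrbMol v2 provided both geometries and energies. For this ring closure the calculation returns a barrier of 6.5 kcal/mol. The balance of the step is a -38.3 kcal/mol reaction energy from one end of the path to the other. A single starting conformer underlies the barrier. The potential was built to copy ωB97M-V in def2-TZVPD.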